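`CC1(N)N[CH2:4][CH:8]1[OH:5]`

A: Start with what sits at the reacting atoms. C8 is a ring carbon and carries the hydroxyl group, O5-H5. Its ring neighbour C4 is a methylene group bonded to the ring nitrogen. The other ring neighbour of C8 is a quaternary carbon bearing a methyl group and an amino group, and that carbon closes the ring through the same nitrogen. Drawn out, the step is `CC1(N)N[CH2:4][CH:8]1[OH:5]>>CC(N)(N[CH3:4])[CH:8]=[O:5]`.

B: How many atoms does the drawn ring hold?

A: The ring as drawn has four atoms: the nitrogen, C4, C8 and the substituted carbon.

B: And what has to change?

A: C4-C8 breaks and the ring opens. O5-H5 breaks and C4-H5 forms: H5 passes from O5 to C4. C4 ends up as a methyl group on the nitrogen. C8-O5 rises to a double bond, and C8 becomes an aldehyde carbon. At the transition state H5, O5, C8 and C4 form a ring of four atoms.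

B: What would one expect from these structures alone?

A: The forecaster reasoned that the cut through the tight four-membered ring would come easier than in an open chain alcohol. The forecaster thought that the lone pair of the nitrogen on C4 would support the character developing on C4 as C4-C8 stretched. It argued that the nitrogen and the amino group on the other ring carbon would help the aldehyde end form.

B: Would anything pull the other way?

A: The forecaster expected the four-centre hydrogen transfer to stay costly all the same.

B: And what sequence would go with that?

A: The forecaster expected C4-C8 to lengthen first, and it reasoned that H5 would then loosen from O5 before it bonded to C4. The forecaster reasoned that the transition state should lie late because C4-C8 would have to be largely broken before H5 could reach C4.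

B: Which shape of path would that give?

A: The forecaster pictured a path in two stages, with ring opening first and the hydrogen transfer completing after the saddle.

B: Then to the calculation. On what footing do its numbers stand?

A: Unless something else is named, an energy here is an electronic energy at B3LYP-D3(BJ)/def2-SVP in the gas phase, and a barrier is counted from the minimum at the reactant end of the path. Bond orders are Wiberg bond orders in the IAO basis and charges are IAO charges.

B: Take a point on the climb. How do the two bonds at H5 and the ring bond C4-C8 stand there?

A: In the calculation, at 27% of the stretch of the path in which the bonds change the electronic energy at B3LYP-D3(BJ)/def2-SVP in the gas phase is 71.7 kcal/mol above the minimum at the reactant end of the path, with C4-H5 at 1.63 Å (bond order 0.11), O5-H5 at 1.20 Å (0.45), C4-C8 at 1.91 Å (0.63).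

B: Where is the saddle itself, and how high?

A: The transition state lies at 35% of the stretch of the path in which the bonds change. The climb to that point amounts to a barrier of 76.3 kcal/mol in electronic energy above the minimum at the reactant end of the path at B3LYP-D3(BJ)/def2-SVP in the gas phase. Beside it stands a barrier of 78.6 kcal/mol in electronic energy above the minimum at the reactant end of the path at ωB97M-V/def2-TZVP//B3LYP-D3(BJ)/def2-SVP in the gas phase. On the height itself, the blind forecast of 54.0 kcal/mol for the barrier in electronic energy above the minimum at the reactant end of the path at B3LYP-D3(BJ)/def2-SVP in the gas phase lies 22.3 kcal/mol under the calculated value.

B: How far have the bonds come at the saddle?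

A: At the transition state, O5-H5 is further along than C4-H5, and C4-C8 is further along than C4-H5 at the transition state. For its place on the path, the blind forecast that the transition state would be late does not hold: judged by how far the bond changes have come, the transition state is central.

B: Can a sequence be named for the two bonds at H5?

A: The forecast that O5-H5 would change before C4-H5 along the path has the numbers leaning in its favour: they put O5-H5 ahead, though not by enough on every measure for a firm call.

B: And the shape of the path as a whole?

A: The forecast that the path would run in two stages does not hold: the path has a single stage.

B: Now the far side of the saddle. Where do C4-H5, O5-H5 and C4-C8 stand at the last point of the stretch?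

A: By the computed path, at 99% of the stretch of the path in which the bonds change the electronic energy at B3LYP-D3(BJ)/def2-SVP in the gas phase is 21.4 kcal/mol above the minimum at the reactant end of the path, with C4-H5 at 1.07 Å (bond order 0.85), O5-H5 at 1.91 Å (0.00), C4-C8 at 2.23 Å (0.04). The point at 99% of that stretch is not the path's end: its energy stands 30.7 kcal/mol above the minimum at the product end of the path. The step as a whole has a reaction energy in electronic energy between the minima at the two ends of the path at B3LYP-D3(BJ)/def2-SVP in the gas phase that comes to -9.3 kcal/mol.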